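`CCOC(=O)[C:3](=[O:8])[CH2:1][Si:6](C)(C)C`

Start with what stays the same in both reactions. Each molecule carries a trimethylsilyl group, with its silicon atom Si6, on the methylene carbon C1, and C1 is bonded to the carbonyl carbon C3 with its oxygen O8. Here is one reaction as drawn, `CCOC(=O)[C:3](=[O:8])[CH2:1][Si:6](C)(C)C>>CCOC(=O)[C:3]([O:8][Si:6](C)(C)C)=[CH2:1]`, and here is the other, `C[Si:6](C)(C)[CH2:1][C:3](C1CC1)=[O:8]>>C[Si:6](C)(C)[O:8][C:3](C1CC1)=[CH2:1]`. Read them from left to right and you can name the changes yourself. Si6-O8 forms and Si6-C1 breaks, in the same step. C1-C3 rises to a double bond, and C3-O8 drops to a single bond.

What differs, then? Only the group on C3: an ethoxycarbonyl group in one reaction, a cyclopropyl group in the other. Note where it sits. It is bonded directly to C3, an atom whose bonds to C1 and O8 both change, and it is bonded to neither C1 nor O8.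

That leaves you with open questions. How high is the barrier in each member? What happens around the silicon, at the oxygen end and at the carbon end? Where does each step finish?

For the energies, keep one convention in mind: barriers are counted from the reactant at its lowest located minimum; unless something else is named they are given in electronic energy, in the gas phase, at ωB97M-V/def2-TZVP//B3LYP-D3(BJ)/def2-SVP. Take the barrier now, member against member: from the cyclopropyl member to the ethoxycarbonyl member the barrier in electronic energy above the reactant at its lowest located minimum at ωB97M-V/def2-TZVP//B3LYP-D3(BJ)/def2-SVP in the gas phase goes up by 3.5 kcal/mol, from 30.6 kcal/mol to 34.1 kcal/mol. Beside that pair, the barrier in electronic energy above the reactant at its lowest located minimum at B3LYP-D3(BJ)/def2-SVP in the gas phase for the cyclopropyl member, 34.1 kcal/mol, is lower than that for the ethoxycarbonyl member, 37.5 kcal/mol.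

Now look at each transition state, with one further convention: by bond order is meant the Wiberg bond order in the IAO basis, by charge the IAO charge, at B3LYP-D3(BJ)/def2-SVP. The group stands on C3, and C3 carries O8. The next bond to ask about is Si6-O8. How long is it at each transition state? Si6-O8 at the transition state of the cyclopropyl member, 1.97 Å, is shorter than that bond at the transition state of the ethoxycarbonyl member, 2.04 Å. And the breaking bond, Si6-C1? The two members are about the same in the Si6-C1 distance and the charge on Si6, all at the transition state. Can you compare the progress of the two silicon bonds? Si6-C1 and Si6-O8 are about equally far along at the transition state of the cyclopropyl member. And where on the path does the saddle point sit? The transition state is central in both members.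

Where does each step finish? The reaction energy in electronic energy between the separate, relaxed molecules of the two sides at ωB97M-V/def2-TZVP//B3LYP-D3(BJ)/def2-SVP in the gas phase for the ethoxycarbonyl member, -13.7 kcal/mol, is lower than that for the cyclopropyl member, -7.4 kcal/mol.

That leaves the charges on the atoms that the silicon is leaving and reaching. At the carbon end, the charge on C1 at the transition state of the cyclopropyl member, -0.53 e, is more negative than that at the transition state of the ethoxycarbonyl member, -0.50 e. At the oxygen end, the charge on O8 at the transition state of the cyclopropyl member, -0.54 e, is more negative than that at the transition state of the ethoxycarbonyl member, -0.49 e. Does the charge on O8 at the transition state go along with the barrier? In this pair the lower barrier in electronic energy above the reactant at its lowest located minimum at ωB97M-V/def2-TZVP//B3LYP-D3(BJ)/def2-SVP in the gas phase goes with the more negative charge on O8 at the transition state.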